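The forecaster thought first of a four-membered lactone built from carbon dioxide and an alkene. Put the structures in front of you and read them yourself. The reactants are `CC(=O)[C:4](C)=[CH2:2]` and `O=[C:1]=[O:5]`, and the product is `CC(=O)[C:4]1(C)[O:5][C:1](=O)[CH2:2]1`. What has to change? C2-C1 forms and C4-O5 forms. C4-C2 drops to a single bond, and C1-O5 drops to a single bond as well. The product is one molecule with a ring of four atoms, and C4 carries a methyl group and the acetyl group.

Now hear the reasoning of someone who saw only that. The forecaster reasoned that the product would be costly to make, since the cumulated carbonyl of carbon dioxide and the conjugation of the alkene with the acetyl group would both be given up. It reasoned that loss of carbon dioxide from a lactone of this kind should itself demand a good deal of energy, so that the forward barrier would stand above that by the cost of the reaction. The forecaster thought the acetyl group would make the alkene a weak nucleophile toward C1, which should keep the barrier up. The forecaster pictured the methylene carbon C2 attacking C1 with positive charge growing on C4, and it thought the methyl group would steady that charge while the acetyl group would work against it. What did it expect for the two new bonds at the saddle point? The forecaster expected C2-C1 to be close to its final length, since carbon dioxide would have to bend and bond at its carbon. The forecaster expected C4-O5 to be much the longer contact, with the oxygen closing onto a partly cationic carbon. From an energy-demanding step with bent carbon dioxide the forecaster concluded that the transition state would be late.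

Bond orders (Wiberg, IAO basis) and IAO charges are ours, at B3LYP-D3(BJ)/def2-SVP on the geometries of the RGD1 data set. The saddle point and the energies are that set's own: electronic energies at B3LYP-D3/TZVP in the gas phase, each side as the set optimised it, each molecule on its own. The set assigned the saddle point to this reaction with a trained classifier, and it reports no path followed from it at a DFT level.

Begin with the geometry, where the reacting atoms form a ring of four atoms. For the carbon-carbon contact the saddle point has C2-C1 at 1.76 Å at the transition state. The forecast of 1.65 Å for C2-C1 was 0.11 Å too short, which counts as a hit. And the oxygen end of the ring? There the optimised structure shows C4-O5 at 2.19 Å. On this second distance, the forecast of 2.15 Å for C4-O5 was 0.04 Å too short, which counts as a hit.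

How far has each bond come? Lengths alone do not tell you, so look at the bond orders. In these terms C2-C1 stands at 62% of its change in bond order, and C4-O5 stands at 20% of its change in bond order. The two bonds that give up order appear as C4-C2 with a bond order of 1.25 and C1-O5 with a bond order of 1.46. You can also ask for the mean: the two forming bonds have made 41% of their change in bond order on average. That brings you to the look of the saddle point as a whole, where the blind forecast that the transition state would be late does not hold: this is a central transition state.

Now the energies, and take the two sides of the hill one at a time. Between reactants and product the calculation finds a reaction energy that comes to 16.0 kcal/mol. Seen from the lactone, there is a 33.6 kcal/mol reverse barrier above the product. How high is the climb in the forward direction? It comes out as a barrier above the separate reactants that comes to 49.6 kcal/mol. The blind forecast of 56.0 kcal/mol for the barrier was 6.4 kcal/mol too high.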